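`CC(=O)N(C)[C:3]1=[C:7](Cl)[C:2](=[O:6])[C:8](=[O:9])[O:5]1`

A: Start with the reactant as drawn. It is a five-membered ring. Its atoms are O5, C3, C7, C2 and C8. C3 carries an amide nitrogen that bears a methyl and an acetyl group, and C7 carries chlorine. C2 and C8 are neighbouring carbonyl carbons, with O6 on C2 and O9 on C8.

B: And the step as drawn?

A: It is `CC(=O)N(C)[C:3]1=[C:7](Cl)[C:2](=[O:6])[C:8](=[O:9])[O:5]1>>CC(=O)N(C)[C:3]([C:7](Cl)=[C:2]=[O:6])=[O:5].[C-:8]#[O+:9]`.

B: Which bonds go?

A: O5-C8 breaks and C8-C2 breaks, so C8 departs with O9 as carbon monoxide. O5-C3 rises to a double bond and C7-C3 drops to a single bond, while C2-C7 rises to a double bond and C8-O9 rises to a triple bond. As drawn, from left to right, this step is a loss of carbon monoxide from a furan-2,3-dione to an alpha-oxoketene.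

B: What would one expect from the structures alone?

A: The forecaster reasoned that the triple bond of carbon monoxide should pay back part of the cost. It argued that two sigma bonds would be lost. It judged that one of the two ring carbonyl groups would become part of a less stabilized cumulated system. The forecaster assumed that the amide nitrogen would stabilize reactant and product alike. The forecaster concluded that the electronic energy change should be uphill.

B: And the barrier?

A: The forecaster thought that such rings should fragment on moderate heating, and it inferred the height of the barrier from that.

B: What comes out of the calculation?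

A: Energies are given in electronic energy at ωB97M-V/def2-TZVP//B3LYP-D3(BJ)/def2-SVP in the gas phase, unless something else is named, and a barrier is counted from the reactant at its lowest located minimum. For this ring the calculation gives a 26.5 kcal/mol barrier in electronic energy above the reactant at its lowest located minimum at ωB97M-V/def2-TZVP//B3LYP-D3(BJ)/def2-SVP in the gas phase. The blind forecast of 32.0 kcal/mol for the barrier in electronic energy above the reactant at its lowest located minimum at ωB97M-V/def2-TZVP//B3LYP-D3(BJ)/def2-SVP in the gas phase came out 5.5 kcal/mol too high.

B: Is there a second starting point for the count?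

A: The path has its own end, and from there the calculation has a 26.5 kcal/mol barrier in electronic energy above the minimum at the reactant end of the path at ωB97M-V/def2-TZVP//B3LYP-D3(BJ)/def2-SVP in the gas phase.

B: Now hold the geometries and change the level.

A: Keeping the structures of the saddle point and of the minima on both sides as B3LYP-D3(BJ)/def2-SVP gave them, the barrier in electronic energy above the reactant at its lowest located minimum in the gas phase is 28.3 kcal/mol at B3LYP-D3(BJ)/def2-SVP, 26.7 kcal/mol at M06-2X/6-311+G(d,p), 32.5 kcal/mol at ωB97X-D/def2-SVP, 29.3 kcal/mol at ωB97X-D/def2-TZVP and 26.5 kcal/mol at ωB97M-V/def2-TZVP.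

B: How does each compare with the level of the geometries?

A: In electronic energy in the gas phase, the change from B3LYP-D3(BJ)/def2-SVP to M06-2X/6-311+G(d,p)//B3LYP-D3(BJ)/def2-SVP lowers the barrier, counted from the reactant at its lowest located minimum, by 1.7 kcal/mol. Next, in electronic energy in the gas phase, the change from B3LYP-D3(BJ)/def2-SVP to ωB97X-D/def2-SVP//B3LYP-D3(BJ)/def2-SVP raises the barrier, counted from the reactant at its lowest located minimum, by 4.2 kcal/mol. Finally, in electronic energy in the gas phase, the change from B3LYP-D3(BJ)/def2-SVP to ωB97X-D/def2-TZVP//B3LYP-D3(BJ)/def2-SVP moves the barrier, counted from the reactant at its lowest located minimum, by 1.0 kcal/mol, which counts as about the same.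

B: Where does the step lead?

A: The path ends with an 11.3 kcal/mol reaction energy in electronic energy between the minima at the two ends of the path at ωB97M-V/def2-TZVP//B3LYP-D3(BJ)/def2-SVP in the gas phase. The step also has an 18.2 kcal/mol reaction energy in electronic energy between the minima at the two ends of the path at B3LYP-D3(BJ)/def2-SVP in the gas phase. The calculation adds a 13.4 kcal/mol reaction energy in electronic energy between the separate, relaxed molecules of the two sides at ωB97M-V/def2-TZVP//B3LYP-D3(BJ)/def2-SVP in the gas phase. The blind forecast of 9.0 kcal/mol for the reaction energy in electronic energy between the separate, relaxed molecules of the two sides at ωB97M-V/def2-TZVP//B3LYP-D3(BJ)/def2-SVP in the gas phase came out 4.4 kcal/mol too low.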